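A forecaster who has only the structures sees no energy, no length and no bond order from the calculation. What it sees is the drawing with its labels and the bonds that change: `Fc1ccc([C:5]#[N+:3][O-:2])cc1.COC[C:7]#[CH:1]>>COC[c:7]1[c:5](-c2ccc(F)cc2)[n:3][o:2][cH:1]1`. The step drawn here, read from left to right, is a 1,3-dipolar cycloaddition of a nitrile oxide to an alkyne. Partner A is `[O-:2][N+:3]#[C:5]c1ccc(F)cc1`, which bears O2, N3 and C5, and partner B is `[CH:1]#[C:7]COC`, which bears C1 and C7.

The drawing can be read with no help. C5 carries the para-fluorophenyl group and is bonded to N3, and N3 is bonded to O2. C7 carries the methoxymethyl group and is joined by a triple bond to C1, the end of the chain that bears a hydrogen. Two bonds form, C5-C7 and O2-C1, and the product holds a ring of five atoms: C5, N3, O2, C1 and C7.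

What has to be known beyond that? How high is the barrier, how long are the forming bonds at the transition state, and where on the path does that transition state lie? The forecaster judged both substituents to be mild. The forecaster reasoned that the para-fluorophenyl group would stabilise the dipole somewhat and would raise the barrier slightly. The forecaster thought the methoxymethyl group would behave as a neutral alkyl group. The forecaster reasoned that bending the linear dipole and the linear alkyne toward the ring would cost energy. From these points the forecaster guessed a figure for the barrier. The forecaster expected the step to release a great deal of energy because a new ring forms. It inferred that the transition state should lie early, with long forming bonds. The forecaster judged that O2-C1 would be the longer of the two, and it guessed a length for each.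

Now the questions go to the calculation, one at a time. How long is the new carbon-carbon bond at the saddle point? The optimised structure has C5-C7 at 2.26 Å at the transition state. The forecast of 2.20 Å for C5-C7 came out 0.06 Å too short, which counts as a hit. And the carbon-oxygen bond? The calculation has O2-C1 at 2.24 Å. The forecast of 2.32 Å for O2-C1 came out 0.08 Å too long, which counts as a hit.

A length at one point of a path says little until its end point is known. Each new bond has a target, and the path closes on C5-C7 at 1.45 Å at the product end of the path and O2-C1 at 1.34 Å.

The next question needs a definition: by bond order is meant the Wiberg bond order in the IAO basis, by charge the IAO charge, at B3LYP-D3(BJ)/def2-SVP. How far have the two new bonds come at the saddle point? The structure there has a bond order of 0.25 for C5-C7 at the transition state and a bond order of 0.23 for O2-C1. C5-C7 has made 21% of its change in bond order, and O2-C1 has made 19% of its change in bond order. On average the two forming bonds stand at 20% of their change in bond order. On where the transition state lies along the path, the blind forecast that the transition state would be early holds: the transition state is early.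

What about the bonds the partners bring with them? Their own bonds show a bond order of 1.41 for N3-O2 at the transition state, a bond order of 2.09 for C5-N3 and a bond order of 2.59 for C7-C1. Does one new bond stand apart from the other? C5-C7 and O2-C1 are about equally far along at the transition state, with a synchronicity of 0.94 at the transition state. And how many stages does the path have? Along the path the bonds change in one stage.

Has charge moved on the way to the saddle point? The split between the partners comes to a net charge of 0.01 e on partner A at the transition state and a net charge of -0.01 e on partner B at the transition state. The oxygen terminus shows a charge of -0.37 e on O2 at the reactant end of the path and then a charge of -0.30 e on O2 at the transition state. Which pairing of frontier orbitals has the narrower gap? The gap from the HOMO of partner B to the LUMO of partner A at B3LYP-D3(BJ)/def2-SVP, 5.8 eV, is smaller than the gap from the HOMO of partner A to the LUMO of partner B at B3LYP-D3(BJ)/def2-SVP, 7.1 eV.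

That leaves the cost, and any energy needs its terms fixed beforehand. What follows is electronic energy with zero-point energy at ωB97X-D/def2-TZVP on geometries from B3LYP-D3(BJ)/def2-SVP in the gas phase, with each barrier counted from the separated molecules, wherever nothing else is named. What does it take to bend each partner into shape? The electronic distortion energy of partner A at B3LYP-D3(BJ)/def2-SVP in the gas phase, 18.1 kcal/mol, is larger than that of partner B, 7.4 kcal/mol. What comes back once the two bent partners meet? The calculation has an electronic interaction energy of -15.8 kcal/mol between the two distorted partners at the transition state at B3LYP-D3(BJ)/def2-SVP in the gas phase. Does the bill close? The 18.1 kcal/mol of electronic energy to distort partner A, the 7.4 kcal/mol of electronic energy to distort partner B and the electronic interaction energy of -15.8 kcal/mol between them add up to the barrier of 9.7 kcal/mol in electronic energy above the separated molecules at B3LYP-D3(BJ)/def2-SVP in the gas phase.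

One figure remains, the barrier under the convention named above. The climb from the separated molecules comes out as a 17.4 kcal/mol barrier in electronic energy with zero-point energy above the separated molecules at ωB97X-D/def2-TZVP//B3LYP-D3(BJ)/def2-SVP in the gas phase. The blind forecast of 15.0 kcal/mol for the barrier in electronic energy with zero-point energy above the separated molecules at ωB97X-D/def2-TZVP//B3LYP-D3(BJ)/def2-SVP in the gas phase came out 2.4 kcal/mol too low.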